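Notes to self on the ring contraction `C[c:3]1[n:9][c:7](C)[n:8](O)[cH:4]1>>C[C:3]1(/[CH:4]=[N:8]/O)[N:9]=[C:7]1C`. Start with the drawing. The reactant `C[c:3]1[cH:4][n:8](O)[c:7](C)[n:9]1` is a five-membered ring with two nitrogens. N8 carries a hydroxyl group. C7 sits between N8 and N9 and bears a methyl group. C3 bears the other methyl group and is bonded to N9 and to C4. C4 has only a hydrogen and links C3 to N8.

The product `C[C:7]1=[N:9][C:3]1(C)/[CH:4]=[N:8]/O` is a three-membered ring made of C3, N9 and C7, with a side chain on C3. To get there, C7-C3 forms across the ring and N8-C7 breaks. That leaves C4 and N8 outside the small ring, hanging off C3 as a chain that ends in the hydroxyl group. In the product drawing N8-C4 is a double bond, C7-N9 is a double bond, and C3 is a carbon with four single bonds: to its methyl group, to C4, to N9 and to C7.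

So one bond forms, one breaks, and the rest of the ring bonds are redrawn around them.

Questions to keep open while reading the numbers. How high is the saddle point for this step? What does the product cost against the reactant? How does the barrier differ when other levels are evaluated as single points on the same set of optimised structures, meaning the saddle point plus the minima on both sides?

Convention for everything below: the level is B3LYP-D3(BJ)/def2-SVP in the gas phase and the energies are given in electronic energy, unless something else is named; a barrier is counted from the minimum at the reactant end of the path.

At the geometry's own level the step has an 89.0 kcal/mol barrier in electronic energy above the minimum at the reactant end of the path at B3LYP-D3(BJ)/def2-SVP in the gas phase. For the product side the same calculation yields a reaction energy in electronic energy between the minima at the two ends of the path at B3LYP-D3(BJ)/def2-SVP in the gas phase that comes to 45.3 kcal/mol.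

Now the other levels, one after another. With the same basis set, the single points show an 88.7 kcal/mol barrier in electronic energy above the minimum at the reactant end of the path at B3LYP/def2-SVP//B3LYP-D3(BJ)/def2-SVP in the gas phase. As for the shift, going from B3LYP-D3(BJ)/def2-SVP to B3LYP/def2-SVP//B3LYP-D3(BJ)/def2-SVP, in electronic energy in the gas phase, moves the barrier, counted from the minimum at the reactant end of the path, by 0.3 kcal/mol, which counts as about the same. The product side at this level has a reaction energy in electronic energy between the minima at the two ends of the path at B3LYP/def2-SVP//B3LYP-D3(BJ)/def2-SVP in the gas phase that comes to 44.9 kcal/mol.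

Next, the two levels with the other basis set. One of them has a 90.5 kcal/mol barrier in electronic energy above the minimum at the reactant end of the path at M06-2X/def2-TZVP//B3LYP-D3(BJ)/def2-SVP in the gas phase. Against the geometry's own level, going from B3LYP-D3(BJ)/def2-SVP to M06-2X/def2-TZVP//B3LYP-D3(BJ)/def2-SVP, in electronic energy in the gas phase, raises the barrier, counted from the minimum at the reactant end of the path, by 1.5 kcal/mol. Here the ends of the path are separated by a reaction energy in electronic energy between the minima at the two ends of the path at M06-2X/def2-TZVP//B3LYP-D3(BJ)/def2-SVP in the gas phase that comes to 42.2 kcal/mol.

The remaining level comes with an 88.9 kcal/mol barrier in electronic energy above the minimum at the reactant end of the path at ωB97M-V/def2-TZVP//B3LYP-D3(BJ)/def2-SVP in the gas phase. For the product side it has a reaction energy in electronic energy between the minima at the two ends of the path at ωB97M-V/def2-TZVP//B3LYP-D3(BJ)/def2-SVP in the gas phase that comes to 41.9 kcal/mol. For the shift, going from B3LYP-D3(BJ)/def2-SVP to ωB97M-V/def2-TZVP//B3LYP-D3(BJ)/def2-SVP, in electronic energy in the gas phase, moves the barrier, counted from the minimum at the reactant end of the path, by 0.2 kcal/mol, which counts as about the same.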